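In `c1ccc(O[C:8]([CH:1]=[C:5]=[O:3])=[O:9])cc1.CC[CH:4]=[O:7]>>CC[C@@H:4]1[O:9][C:8](Oc2ccccc2)=[CH:1][C:5](=[O:3])[O:7]1` the bonds to be made are O9-C4 and C5-O7. O9-C8 drops to a single bond, C1-C5 drops to a single bond, and C4-O7 drops to a single bond.

The step drawn here, read from left to right, is a [4+2] cycloaddition of an alpha-oxoketene with a carbonyl compound to a 1,3-dioxin-4-one.

What is the ketene here? It is the molecule with the cumulated run C1, C5, O3: C5 is double-bonded to C1 on one side and to O3 on the other. C1 bears one hydrogen and a single bond to C8. C8 is the carbon of a phenyl ester group: it holds O9 as its carbonyl oxygen and a phenoxy group through its other oxygen.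

What is the carbonyl compound? It is propanal. Its carbonyl carbon C4 bears an ethyl group and one hydrogen, and it is double-bonded to O7.

Which atoms of the two molecules meet? The ketene offers the four-atom run O9, C8, C1, C5, and the aldehyde offers the two-atom unit C4, O7. O9 is joined to C4 and C5 to O7, one new bond at each end of the run. Inside the run, C8-C1 rises to a double bond.

What is new in the product? A ring of six atoms closes, with O9 and O7 as its two oxygens. C4 has become a stereocentre that bears both ring oxygens, the ethyl group and its hydrogen. The phenoxy group stands on the ring's double bond at C8, and C5 carries O3 as a carbonyl oxygen beside O7.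

Both barriers are electronic energies in the gas phase, counted from the complex of the two partners, on geometries from B3LYP-D3(BJ)/def2-SVP. From the separated molecules this step's barrier at M06-2X/def2-TZVP reads 5.1 kcal/mol; they first bind to a complex 5.2 kcal/mol below them, and from that complex the barriers here are counted.

At M06-2X/def2-TZVP this step's barrier is 10.3 kcal/mol, at ωB97M-V/def2-TZVP 9.6 kcal/mol: a move by -0.7 kcal/mol. The class's own record, 248 steps computed alike: a median move of -1.1 kcal/mol, eight of ten from -1.5 kcal/mol to -0.7 kcal/mol: this step lies at the upper edge of that span. For a next step of this class computed alike: add the class's median to the barrier at M06-2X/def2-TZVP and allow for 0.4 kcal/mol: in eight of ten or more of these steps the sum lay that near the barrier at ωB97M-V/def2-TZVP. For this step the sum is 9.2 kcal/mol and the barrier at ωB97M-V/def2-TZVP 9.6 kcal/mol: 0.4 kcal/mol apart, within the allowance; with nothing added the two barriers lie 0.7 kcal/mol apart; this step is itself among the 248 steps counted.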